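Notes to self. Bonds to break in `CO[C@@H]1[C@@H](C=O)[C@H:1]2[N:4]=[N:8][C@:2]1(C)[N:5]=[N:3]2>>CO[C@@H]1[C@@H](C=O)[CH:1]=[N:4][N:8]=[C:2]1C.[N:3]#[N:5]`: C2-N5 and N3-C1. The drawing has no bond forming between atoms that start unbonded.

Start with the cage. C1 carries one hydrogen, C2 carries the methyl group, and these two carbons are the bridgeheads. Three bridges join them: N4 and N8, double-bonded to each other; N5 and N3, also double-bonded to each other; and two saturated carbons, one bearing the methoxy group and one bearing the formyl group. The methoxy-bearing carbon is bonded to C2 and the formyl-bearing carbon is bonded to C1. Every bridge has two atoms, so any two bridges close a six-membered ring. Taking out the bridge of N3 and N5 leaves dinitrogen, `[N:3]#[N:5]`, and the ring `CO[C@H]1[C:2](C)=[N:8][N:4]=[CH:1][C@@H]1C=O`, which keeps the other two bridges. C2-N8 rises to a double bond. C1-N4 rises to a double bond. N4-N8 drops to a single bond. N5-N3 rises to a triple bond. No bond at the methoxy group or the formyl group changes in the drawing.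

The step drawn here, read from left to right, is a retro-Diels-Alder loss of dinitrogen from the bicyclic adduct of an azine and an alkene.

Three things to pin down: where the top of the path lies, how high it stands, and how the two breaking bonds go relative to each other. By bond order is meant the Wiberg bond order in the IAO basis. For the energies, the level is B3LYP-D3(BJ)/def2-SVP in the gas phase and the energies are given in electronic energy, unless something else is named; a barrier is counted from the minimum at the reactant end of the path.

The bonds to watch along the path are C2-N5 and N3-C1, and at 1% of the stretch of the path in which the bonds change the electronic energy at B3LYP-D3(BJ)/def2-SVP in the gas phase is 1.6 kcal/mol above the minimum at the reactant end of the path, with C2-N5 at 1.54 Å (bond order 0.89), N3-C1 at 1.52 Å (0.92).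

Where on the path does the transition state lie? The transition state is reached at 29% of the stretch of the path in which the bonds change. How high does it stand? The calculation gives a barrier of 8.5 kcal/mol above the minimum at the reactant end of the path, in electronic energy at B3LYP-D3(BJ)/def2-SVP in the gas phase. Beside it stands a barrier of 11.4 kcal/mol above the minimum at the reactant end of the path, in electronic energy at ωB97M-V/def2-TZVP//B3LYP-D3(BJ)/def2-SVP in the gas phase.

How far have the two breaking bonds come at the transition state? Early or late is judged here by the bond orders: on average the two breaking bonds have come 41% of their way at the transition state (early under 40%, late over 60%), which makes it central; the place on the way, in per cent of the stretch, is a second measure.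

At what point of the stretch is each of C2-N5 and N3-C1 half changed? C2-N5 is half changed at 34% of the stretch of the path in which the bonds change, and N3-C1 is half changed at 35% of that stretch. Do the two bonds change one after the other, or in the same motion? Along the path C2-N5 and N3-C1 change together.

Back to C2-N5 and N3-C1 at the next stop: at 49% of the stretch of the path in which the bonds change the electronic energy at B3LYP-D3(BJ)/def2-SVP in the gas phase is 2.2 kcal/mol above the minimum at the reactant end of the path, with C2-N5 at 2.01 Å (bond order 0.28), N3-C1 at 2.01 Å (0.30). At 49% of that stretch the path is not yet at its end: the energy there lies 37.6 kcal/mol above the minimum at the product end of the path. The step comes out with a -35.4 kcal/mol reaction energy between the minima at the two ends of the path, in electronic energy at B3LYP-D3(BJ)/def2-SVP in the gas phase.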